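How far along its path does the saddle point of this step lie, and where does that place it among the steps of its class?

The drawn structures of `N#C[C:9]#[N+:5][O-:7].CC[C:6](C=O)=[CH2:4]>>CC[C@@:6]1(C=O)[C:9](C#N)=[N:5][O:7][CH2:4]1` show which groups sit at the reacting atoms. In `N#C[C:9]#[N+:5][O-:7]`, C9 carries a cyano group and is joined by a triple bond to N5, and N5 is joined by a single bond to O7. N5 bears a formal positive charge and O7 a formal negative charge. In `[CH2:4]=[C:6](C=O)CC`, C6 carries an ethyl group and a formyl group and is joined by a double bond to C4. C6 has no hydrogen, whereas C4 is a methylene end with two hydrogens and no other group. The carbon of the cyano group thus stands next to C9, and the carbonyl carbon of the formyl group stands next to C6.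

The step drawn here, read from left to right, is a 1,3-dipolar cycloaddition of a nitrile oxide to an alkene.

Atom by atom, the step joins the two ends of the chain C9, N5, O7 to the two ends of the double bond between C6 and C4. The carbon end of the chain goes to the carbon with the two groups, and the oxygen end goes to the methylene end. C9-C6 forms and O7-C4 forms, so two bonds form in the same step. C9-N5 drops to a double bond, and C6-C4 drops to a single bond. N5-O7 is drawn as a single bond on both sides, and none of the drawn bonds breaks outright. The formal charges on N5 and O7 are absent from the product, `CC[C@:6]1(C=O)[CH2:4][O:7][N:5]=[C:9]1C#N`, which holds a five-membered ring of C6, C9, N5, O7 and C4. In that ring, C9 keeps its cyano group and now has bonds to C6 and N5. C6 keeps its ethyl and formyl groups, has four carbon neighbours and is drawn with a defined configuration. C4 remains a methylene group, now lying between C6 and O7. The cyano, ethyl and formyl groups stay on the atoms that carried them, and none of their own bonds is among those that change.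

A bond's progress is the share made of its change in Wiberg bond order from end to end of the path; the energies, electronic, in the gas phase, at B3LYP-D3(BJ)/def2-SVP, count from the complex of the two partners. The barrier comes to 15.2 kcal/mol, the reaction energy to -33.5 kcal/mol. The saddle point has C9-C6 at 2.28 Å (bond order 0.25) and O7-C4 at 2.23 Å (bond order 0.26). On the mean the two forming bonds have come 27% of their way at the saddle point; the 1,461 steps of its class computed alike show a median of 26%, eight of ten between 21% and 31%: this step lies inside that span. Of these steps the half with a reaction energy of -34.6 kcal/mol or under has its saddle points at a median of 24%, the other half at 29%: in this class the bonds have come less far at the saddle points of the more downhill steps; this step is of the less downhill half. Over 87 classes computed alike the classes' saddle points lie at a median of 27% in the most downhill third of the classes, by their median reaction energies (-107.9 kcal/mol to -31.5 kcal/mol), of 39% in the middle third and of 51% in the third at the uphill end (-9.5 kcal/mol to +39.7 kcal/mol); this step's class, at -34.6 kcal/mol, stands in the first third; for related steps textbooks know this direction, the more downhill the earlier the saddle point, as the Hammond postulate. Eight of ten or more of the steps of this step's class keep within 5 points of its median; allow for as much on a next step of the class; less far the more downhill that next step is. For steps of this kind the more reliable ωB97M-V/def2-TZVP puts the reaction energy about 10 kcal/mol lower than B3LYP-D3(BJ)/def2-SVP does, which would make it about -44 kcal/mol for this step. At ωB97M-V/def2-TZVP the median reaction energy for this step's class would be about -45 kcal/mol in place of -34.6 kcal/mol.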